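A: The step as drawn: `c1cc(-[c:9]2[n:6][n:2][c:11]([n:1][n:5]2)C)ccc1C(=O)NC[C@@H]1C[C@H]1c1c[nH]cn1.C1C[CH:10]=[CH:4]1>>c1c(C(NC[C@@H]2C[C@H]2c2c[nH]cn2)=O)ccc([C@:9]23[N:5]=[N:1][C@@:11]([C@@H:4]4CC[C@H:10]34)([N:2]=[N:6]2)C)c1`. The substrate has a six-membered ring of four nitrogens and two carbons. C9 bears an aryl ring with an amide at its para position, and C11 bears a methyl group. The cyclobutene has a four-membered ring. Its alkene carbons are C4 and C10.

B: Which bonds form?

A: C9-C10 and C11-C4 form. In the product C9 and C11 carry single bonds to nitrogen, N1-N5 and N6-N2 are double bonds, and C10-C4 is a single bond. As drawn, the step is a cycloaddition of an alkene to a tetrazine, as far as the bicycle that still holds nitrogen.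

B: What can be reasoned from the structures?

A: The forecaster had the structures, the changing bonds, the method and what was asked, but no number. The forecaster reasoned that the tetrazine would be a strong partner because of a low-lying acceptor orbital with large coefficients on its two carbons. It reasoned that a bent, slightly raised donor orbital would make cyclobutene easier to distort than a simple open-chain alkene.

B: And the substituents?

A: The forecaster thought the methyl group on C11 would donate weakly and raise the barrier a little. The forecaster expected the para amide to withdraw and keep the acceptor orbital low. The forecaster argued that dispersion attraction would offset part of the distortion cost. From these points it reasoned toward a value for the barrier.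

B: And the distances of the two forming bonds?

A: The forecaster expected C9-C10 to be marginally shorter than C11-C4 at the saddle. It reasoned that the aryl group could stabilise developing charge at C9. It thought the donating methyl group would make C11-C4 slightly longer.

B: Now the calculation.

A: OrbMol v2 (a neural network potential) produced energies and geometries. The potential mimics ωB97M-V/def2-TZVPD. Geometries and energies both include a correction from a small network taught on like steps at the potential's target DFT level. Gas-phase electronic energy is meant, measured from the isolated molecules.

B: How high is the barrier?

A: This step has an activation barrier of 8.9 kcal/mol, and the blind guess of 11.0 kcal/mol for the barrier came out 2.1 kcal/mol too high. The path was traced from a single initial conformer.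

B: And the energy of the whole step?

A: The step comes with a reaction energy of -28.8 kcal/mol between the isolated, relaxed molecules of both sides.

B: What do the bonds look like at the transition state?

A: GFN2-xTB provided the Wiberg bond orders and the charges. The two forming bonds show a bond order of 0.28 for C9-C10 in the transition structure and a bond order of 0.32 for C11-C4. The alkene bond of the cyclobutene shows a bond order of 1.52 for C10-C4.

B: And the bonds of the six-membered ring?

A: Around C9 the ring has a bond order of 1.22 for N5-C9 and a bond order of 1.24 for C9-N6. Around C11 it has a bond order of 1.22 for C11-N1 and a bond order of 1.23 for C11-N2. The two nitrogen pairs show a bond order of 1.54 for N1-N5 and a bond order of 1.54 for N6-N2.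

B: Does charge pass between the two molecules?

A: The substrate has taken up electron density at the saddle point, and the cyclobutene has given up electron density at the transition state.

B: What are the new bonds like in the product?

A: The product has a C9-C10 length of 1.55 Å at the path's end and a C11-C4 distance of 1.54 Å at the path's end.

B: And the distances at the transition state?

A: The computed structure shows a C9-C10 separation of 2.18 Å at the saddle. The forecast of 2.22 Å for C9-C10 proved 0.04 Å too long.

B: And the other forming bond?

A: The same structure has C11-C4 of length 2.11 Å at the saddle, and the guess of 2.27 Å for C11-C4 lay 0.16 Å too long. The guess that C9-C10 would be the shorter of the two forming bonds did not hold.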